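Which of the two new carbon-carbon bonds in this ring closure comes first along the path? The reaction as drawn is `O=[C:5]=[C:6](F)F.CCC[C:8]#[C:9]C(F)(F)F>>CCC[C:8]1=[C:9](C(F)(F)F)[C:5](=O)[C:6]1(F)F`. The step drawn here, read from left to right, is a [2+2] cycloaddition of a ketene with an alkyne to a cyclobutenone. Partner A is `O=[C:5]=[C:6](F)F`, which bears C5 and C6, and partner B is `CCC[C:8]#[C:9]C(F)(F)F`, which bears C8 and C9.

In partner A, C5 is the central carbon, doubly bonded to oxygen and to C6, and C6 carries two fluorines. In partner B, C8 and C9 are joined by a triple bond; C8 carries the propyl chain and C9 the trifluoromethyl group. Two bonds form: C6-C8 and C5-C9. The product carries a four-membered ring, with a ring carbonyl and a difluorinated ring carbon. As drawn, C6-C5 drops to a single bond, and C9-C8 ends as a double bond. The drawing leaves several matters open. Do the two new bonds grow at one pace? Does one partner hand charge to the other? What does it cost to bend each partner into shape?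

Start with the geometry of the saddle point, which has C6-C8 at 2.86 Å and C5-C9 at 2.01 Å at the transition state. The product end of the path has a C6-C8 distance of 1.53 Å at the product end of the path and a C5-C9 distance of 1.50 Å. To turn these distances into progress, bond orders are needed: by bond order is meant the Wiberg bond order in the IAO basis, by charge the IAO charge, at B3LYP-D3(BJ)/def2-SVP. The saddle point carries a C6-C8 bond order of 0.07 at the transition state and a C5-C9 bond order of 0.31. C6-C8 has covered 8% of the way to its product bond order, and C5-C9 has covered 31% of the way to its product bond order. Along the path C6-C8 lags behind C5-C9. The path runs in two stages through a single transition state, with no minimum between them. Where does this point lie between the two ends? On average the two forming bonds stand at 19% of their change in bond order at the transition state, and the transition state is early.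

Which partner gives up charge as the two meet? In the calculation, partner B has given up 0.18 e of charge at the transition state, and partner A has taken up 0.18 e of charge at the transition state.

How high is the climb to this structure? Unless something else is named, barriers are counted from the complex of the two partners and given in electronic energy, in the gas phase, at ωB97X-D/def2-SVP//B3LYP-D3(BJ)/def2-SVP. The calculation arrives at an 11.0 kcal/mol barrier at ωB97X-D/def2-SVP//B3LYP-D3(BJ)/def2-SVP in the gas phase, in electronic energy, above the complex of the two partners. The cost of bending the partners belongs to a separate account, with its own zero: the 12.0 kcal/mol of electronic energy to distort partner A, the 3.7 kcal/mol of electronic energy to distort partner B and the electronic interaction energy of -13.7 kcal/mol between them add up to the barrier of 2.0 kcal/mol in electronic energy above the separated molecules at B3LYP-D3(BJ)/def2-SVP in the gas phase.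

Where does the step end? The ring closure finishes with a reaction energy of -76.7 kcal/mol at ωB97X-D/def2-SVP//B3LYP-D3(BJ)/def2-SVP in the gas phase, in electronic energy, between the minima at the two ends of the path.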